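`[F:3][C:5][F:6].CC(C)(c1ccc(C(F)(F)F)cc1)[C:8]#[CH:1]`

Straight from the drawing, the groups at the reacting atoms: C5 carries two fluorines, F3 and F6, and has no other neighbour; C1 carries one hydrogen; C8 is bonded to a quaternary carbon. The step as drawn is `[F:3][C:5][F:6].CC(C)(c1ccc(C(F)(F)F)cc1)[C:8]#[CH:1]>>CC(C)(c1ccc(C(F)(F)F)cc1)[C:8]1=[CH:1][C@@:5]1([F:3])[F:6]`. As drawn, from left to right, this step is an addition of a singlet carbene to an alkyne (a cyclopropene forms).

Notes on the partners. In `[F:3][C:5][F:6]` the carbon C5 has two bonds, both to fluorine. The alkyne `[CH:1]#[C:8]C(C)(C)c1ccc(C(F)(F)F)cc1` is terminal: C1 is the end carbon with its hydrogen, triply bonded to C8. The quaternary carbon on C8 bears two methyl groups and a benzene ring, and that ring has a trifluoromethyl group para to the point of attachment. The two alkyne carbons are unlike as drawn: one has a hydrogen, the other a carbon with three further carbon substituents. Neither has a fluorine on it, and both fluorines of the step start and end on C5.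

What has to change: C5 must become bonded to both alkyne carbons. C5-C1 forms, and C5-C8 forms in the same step. C1-C8, triple in the alkyne, drops to a double bond. Both carbon-fluorine bonds are drawn single on each side of the arrow. Nothing is lost, and every atom of the two reactants ends up in the one product. New in that product is a three-membered ring of C1, C5 and C8, with the double bond between C1 and C8 and with C5 as the ring carbon bearing F3 and F6.

On geometries from B3LYP-D3(BJ)/def2-SVP throughout: electronic energies in the gas phase, with barriers from the separated molecules. Between M06-2X/def2-TZVP and ωB97M-V/def2-TZVP this step's barrier moves by +1.8 kcal/mol: from 9.6 kcal/mol to 11.4 kcal/mol. Of its class 35 steps are computed alike: for them that move has a median of +1.6 kcal/mol, and eight of ten lie between +1.0 kcal/mol and +1.9 kcal/mol: this step lies inside that span. A next step of this class computed alike: its barrier at M06-2X/def2-TZVP plus the class's median, give or take 0.6 kcal/mol, is what to expect at ωB97M-V/def2-TZVP: it held in eight of ten or more of these steps. For this step the sum is 11.2 kcal/mol and the barrier at ωB97M-V/def2-TZVP 11.4 kcal/mol: 0.2 kcal/mol apart, within the allowance; taken as it is, the barrier at M06-2X/def2-TZVP misses that at ωB97M-V/def2-TZVP by 1.8 kcal/mol; this step is itself among the 35 steps counted.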